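The drawing of the step shows which groups sit on the reacting atoms: `O=[C:8]=[C:9](F)F.CC[C:5]#[C:2]OC(F)(F)F>>CC[C:5]1=[C:2](OC(F)(F)F)[C:8](=O)[C:9]1(F)F`.

The step drawn here, read from left to right, is a [2+2] cycloaddition of a ketene with an alkyne to a cyclobutenone.

What does each molecule carry at those atoms? In the ketene `O=[C:8]=[C:9](F)F`, C8 holds the oxygen through a double bond and is double-bonded to C9, which carries two fluorine atoms. In the alkyne `CC[C:5]#[C:2]OC(F)(F)F`, a triple bond joins C2 and C5; C2 carries the oxygen of the trifluoromethoxy group, and C5 carries an ethyl group.

Which bonds change, and between which atoms? Two bonds form, each from a ketene carbon to an alkyne carbon. C9-C5 joins the carbon with the fluorine atoms to the carbon with the ethyl group. C8-C2 joins the carbonyl carbon to the carbon with the trifluoromethoxy group. C9-C8 drops to a single bond, and C2-C5 drops to a double bond.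

What is new in the product `CC[C:5]1=[C:2](OC(F)(F)F)[C:8](=O)[C:9]1(F)F`? A four-membered ring now runs through C2, C5, C9 and C8, and the carbonyl group of C8 is part of that ring.

Geometries from B3LYP-D3(BJ)/def2-SVP; on them electronic energies in the gas phase, barriers from the separated molecules. -0.4 kcal/mol: by so much this step's barrier moves from M06-2X/def2-TZVP, 7.3 kcal/mol, to ωB97M-V/def2-TZVP, 6.9 kcal/mol. In its class 102 steps are computed alike, median move -0.8 kcal/mol; eight of ten of those steps lie between -1.5 kcal/mol and 0.0 kcal/mol: this step lies inside that span. What carries over to a next step computed alike is the barrier at M06-2X/def2-TZVP plus the class's median, with an allowance of 0.8 kcal/mol, as an estimate of the barrier at ωB97M-V/def2-TZVP: in the class itself that held for eight of ten or more of the steps. With no median added, this step's two barriers, 7.3 kcal/mol and 6.9 kcal/mol, are 0.4 kcal/mol apart; the class's median added gives a sum of 6.5 kcal/mol, 0.4 kcal/mol away: within the allowance. This step does not belong to the 102 steps counted.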